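Look at the reactant with me, `C[C:1]#[N+:6][N-:3][C:2](C1CCC1)=[CH2:4]`, and start with its groups. A methyl group sits on C1, and C1 is drawn with a triple bond to N6, which carries the formal positive charge. N3, next to N6, carries the formal negative charge and is bonded to C2. And what sits on C2? A cyclobutyl group and a methylene end, C4. Now read the other side of the arrow, `C[C:1]1=[N:6][N:3]=[C:2](C2CCC2)[CH2:4]1`. The product holds a five-membered ring. Which bonds have to change? C1-C4 forms, C1-N6 drops to a double bond, C2-C4 drops to a single bond, and N3-C2 rises to a double bond. As drawn, from left to right, this step is a 1,5-electrocyclisation of an N-vinyl nitrile imine.

What is still open? How high is the barrier, from which point do you count it, and what happens to the number when you change the method or the surroundings? One convention comes before any value: energies are given in electronic energy at ωB97M-V/def2-TZVP//B3LYP-D3(BJ)/def2-SVP in the gas phase, unless something else is named, and a barrier is counted from the reactant at its lowest located minimum.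

For this saddle point, the calculation gives a barrier in electronic energy above the reactant at its lowest located minimum at ωB97M-V/def2-TZVP//B3LYP-D3(BJ)/def2-SVP in the gas phase that comes to 14.6 kcal/mol.

Is that the only way to count? Move your zero to the minimum at the reactant end of the path, and the same saddle point has a barrier in electronic energy above the minimum at the reactant end of the path at ωB97M-V/def2-TZVP//B3LYP-D3(BJ)/def2-SVP in the gas phase that comes to 14.7 kcal/mol.

Now hold the geometries and swap the method used for the energies: the barrier in electronic energy above the reactant at its lowest located minimum in the gas phase, always with the saddle point and the minima on both sides as optimised at B3LYP-D3(BJ)/def2-SVP, comes to 17.6 kcal/mol at B3LYP-D3(BJ)/def2-SVP, 18.4 kcal/mol at M06-2X/def2-TZVP, 17.5 kcal/mol at PBE0-D3(BJ)/def2-SVP and 14.6 kcal/mol at ωB97M-V/def2-TZVP. What does each swap do, measured against the method that made the geometry? Take the first case: in electronic energy in the gas phase, the change from B3LYP-D3(BJ)/def2-SVP to M06-2X/def2-TZVP//B3LYP-D3(BJ)/def2-SVP moves the barrier, counted from the reactant at its lowest located minimum, by 0.8 kcal/mol, which counts as about the same. Then the second: in electronic energy in the gas phase, the change from B3LYP-D3(BJ)/def2-SVP to PBE0-D3(BJ)/def2-SVP//B3LYP-D3(BJ)/def2-SVP moves the barrier, counted from the reactant at its lowest located minimum, by 0.1 kcal/mol, which counts as about the same.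

And the surroundings? You have two solvents here, each under two continuum models. For the first solvent, going from the gas phase to a conductor-like polarizable continuum model of acetonitrile at B3LYP-D3(BJ)/def2-SVP, in electronic energy, moves the barrier, counted from the reactant at its lowest located minimum, by 0.7 kcal/mol, which counts as about the same, and going from the gas phase to the SMD (solvation model based on density) continuum model of acetonitrile at B3LYP-D3(BJ)/def2-SVP, in electronic energy, moves the barrier, counted from the reactant at its lowest located minimum, by 0.7 kcal/mol, which counts as about the same. For the second solvent, going from the gas phase to a conductor-like polarizable continuum model of toluene at B3LYP-D3(BJ)/def2-SVP, in electronic energy, moves the barrier, counted from the reactant at its lowest located minimum, by 0.4 kcal/mol, which counts as about the same, and going from the gas phase to the SMD (solvation model based on density) continuum model of toluene at B3LYP-D3(BJ)/def2-SVP, in electronic energy, moves the barrier, counted from the reactant at its lowest located minimum, by 0.1 kcal/mol, which counts as about the same.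

Where does the step lead? The step has a -40.6 kcal/mol reaction energy in electronic energy between the minima at the two ends of the path at B3LYP-D3(BJ)/def2-SVP in the gas phase. The step also has a -51.0 kcal/mol reaction energy in electronic energy between the minima at the two ends of the path at ωB97M-V/def2-TZVP//B3LYP-D3(BJ)/def2-SVP in the gas phase.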